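`C[N:1](C)[C:8][CH2:5]C(F)(F)F`

Study notes, drawing first. C8 is the carbene carbon and carries the dimethylamino group through N1; its neighbour C5 carries the trifluoromethyl group and two hydrogens, one of them named H5. The step as drawn: `C[N:1](C)[C:8][CH2:5]C(F)(F)F>>C[N:1](C)/[CH:8]=[CH:5]/C(F)(F)F`. As drawn, from left to right, this step is a 1,2-shift of hydrogen in a singlet carbene.

The left side is a neutral carbene with no hydrogen on C8. The right side is an enamine, an alkene with the dimethylamino and trifluoromethyl groups trans across its double bond. H5 passes from C5 to C8: H5-C8 is the new bond, and H5-C5 is lost. C5-C8 rises to a double bond. On the product side each alkene carbon bears one hydrogen: the former H5 on C8, the unlabelled one on C5.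

The comparison is of electronic energies in the gas phase; both levels are run on one set of geometries, from B3LYP-D3(BJ)/def2-SVP; reaction energies are differences between the reactant and the product, each at its lowest located minimum. At B3LYP-D3(BJ)/def2-SVP this step's reaction energy is -36.7 kcal/mol; at B3LYP-D3(BJ)/def2-TZVP it is -35.2 kcal/mol: a shift of +1.5 kcal/mol. Over 117 counted steps of this class, the median shift is +1.5 kcal/mol and eight of ten fall between +0.7 kcal/mol and +2.2 kcal/mol; this step is among those counted and lies inside that span. With a further step of this class in hand, its reaction energy at B3LYP-D3(BJ)/def2-SVP plus 1.5 kcal/mol stands for the one at B3LYP-D3(BJ)/def2-TZVP, allowing 0.8 kcal/mol, that span's farthest reach from its median; such a margin covers the move from one level to the other and says nothing of the error left at the second. On this step -36.7 kcal/mol plus 1.5 kcal/mol gives -35.2 kcal/mol, which is the value computed at B3LYP-D3(BJ)/def2-TZVP to the tenth.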